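`COC(C[CH2:1][C:8](=O)[N:3]=[N+:9]=[N-:5])OC>>COC(C[CH2:1][N:3]=[C:8]=O)OC.[N:9]#[N:5]`

`CN(C)C(=O)C[CH2:1][C:8](=O)[N:3]=[N+:9]=[N-:5]>>CN(C)C(=O)C[CH2:1][N:3]=[C:8]=O.[N:9]#[N:5]`

Taken from left to right as drawn, the one reaction is a Curtius rearrangement and so is the other.

One group changes between the two structures: the dimethoxymethyl member ends its chain in a carbon bearing two methoxy groups and one hydrogen, and the dimethylcarbamoyl member ends it in a carbonyl carbon bearing a dimethylamino group. On the left-hand side of each reaction stands a single molecule, an acyl azide: C8 is the carbonyl carbon, bonded to the methylene carbon C1 and to N3, and N3, N9 and N5 form the azide chain. On the right-hand side stand two molecules, an isocyanate and dinitrogen. In the isocyanate, C1 carries N3, and N3 is joined to C8. The dinitrogen is made of N9 and N5. C1-N3 forms. C1-C8 breaks, and N3-N9 breaks. C8-N3 rises to a double bond, and N9-N5 rises to a triple bond. The changed group sits further off, not on a labelled atom but on a neighbour of one: on each side of both reactions it hangs on an unlabelled methylene carbon, and that methylene carbon is the neighbour of C1.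

For both members the reaction energy is taken between the separate, relaxed molecules of the two sides, right-hand side less left-hand side; the four reaction energies are computed at B3LYP-D3(BJ)/def2-SVP for the gas phase; lower means more negative or less positive, and a lower member is named only where the two differ by more than 1.0 kcal/mol; reactants and products keep the structures optimised at B3LYP-D3(BJ)/def2-SVP, where their harmonic frequencies are computed as well; free energy is meant at 298.15 K, with each molecule as an ideal gas at 1 atm; one molecule ends as two in both reactions: translation and rotation are gained at the cost of vibration, a gain of entropy that the free energy counts and the electronic energy does not.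

In electronic energy the reaction energy of the dimethoxymethyl member is -44.0 kcal/mol and that of the dimethylcarbamoyl member -42.4 kcal/mol: a difference of 1.6 kcal/mol, and the dimethoxymethyl member lies lower.

Taken in free energy, the reaction energy is -55.3 kcal/mol in the dimethoxymethyl member's case and -54.5 kcal/mol in the dimethylcarbamoyl member's: too close to call, the difference being 0.8 kcal/mol.

The difference, the dimethylcarbamoyl member's reaction energy less the dimethoxymethyl member's, is what a formal exchange would cost or give: the dimethylcarbamoyl member's reaction forwards together with the dimethoxymethyl member's backwards.

On going from electronic energy to free energy the reaction energy of the dimethoxymethyl member shifts by -11.3 kcal/mol, the one of the dimethylcarbamoyl member by -12.1 kcal/mol: the difference goes from +1.6 kcal/mol to +0.8 kcal/mol, a change of 0.8 kcal/mol.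

The count for this class covers 297 pairs built from 203 reactions: the median sizes are 12.7 kcal/mol for the shift of a reaction energy and 0.4 kcal/mol for the change of a difference; in eight pairs out of ten the change stays at 0.8 kcal/mol or less; of 148 pairs with a lower member in electronic energy, that member is still the lower in free energy in 126, the other one in none, and the call is too close in 22; this pair was itself counted.

If a further pair from the class is to be judged, the difference in free energy can be put equal to the one in electronic energy, a rule that is off by 0.8 kcal/mol or less eight times out of ten; the lower member stays the lower in 126 of 148 pairs that can be ranked; the 0.4 kcal/mol of a difference compares with 12.7 kcal/mol for a reaction energy on its own: at least double; the counts compare one setting with the other and give no verdict on the harmonic treatment.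

Carried over unchanged, this pair's difference would be off by 0.8 kcal/mol, within the 0.8 kcal/mol allowed; and a ranking is possible in electronic energy (the dimethoxymethyl member lower) but not in free energy.

How often such an estimate holds was counted on some computed cases of the class; for further cases it may hold less often.

With the geometries unchanged, a better level, ωB97M-V/def2-TZVP, gives electronic reaction energies of -51.9 kcal/mol for the dimethoxymethyl member and -51.5 kcal/mol for the dimethylcarbamoyl member. By those values the two reaction energies are too close to rank.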